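Start with the groups around the reacting atoms in `CC[C:3](/[CH:2]=[N:4]/c1ccoc1)=[N+:6]=[N-:8]>>CC[c:3]1[cH:2][n:4](-c2ccoc2)[n:8][n:6]1`. C3 carries an ethyl group and the diazo unit, with N6 next to C3 and N8 at its end. C2 carries a single hydrogen and is joined to C3 on one side and to N4 on the other. N4 carries a furan ring and holds a double bond to C2.

Which bond is new? N4-N8 forms, and the chain from N8 through N6, C3 and C2 to N4 closes on itself. The product carries a five-membered ring with three nitrogen atoms, and the ethyl group and the furan ring stay on it. The step drawn here, read from left to right, is a ring closure of an alpha-diazoimine to a 1,2,3-triazole.

How easy should that closure be? From the structures one would expect an easy closure. The forecaster reasoned that the diazo end carried substantial negative charge. It reasoned that N4 had a lone pair able to take part in bonding. The forecaster assumed that the main price would be turning the imine and bending the diazo unit. The furan ring was thought to tie up that lone pair somewhat and to raise the barrier.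

And how far down should the product lie? The forecaster judged the open diazo compound to be high in energy for its polar and weakly bonded diazo unit. It concluded that a stable triazole with an additional nitrogen-nitrogen bond would lie strongly downhill.

What does the climb come to? The level is ωB97M-V/def2-TZVP//B3LYP-D3(BJ)/def2-SVP in the gas phase, the energies are given in electronic energy and a barrier is counted from the minimum at the reactant end of the path, unless something else is named. The calculation gives a barrier of 9.4 kcal/mol at ωB97M-V/def2-TZVP//B3LYP-D3(BJ)/def2-SVP in the gas phase, in electronic energy, above the minimum at the reactant end of the path. The blind forecast of 10.0 kcal/mol for the barrier in electronic energy above the minimum at the reactant end of the path at ωB97M-V/def2-TZVP//B3LYP-D3(BJ)/def2-SVP in the gas phase was 0.6 kcal/mol too high, which counts as a hit.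

Does that number depend on the functional and the basis set? Keeping the structures of the saddle point and of the minima on both sides as B3LYP-D3(BJ)/def2-SVP gave them, the barrier in electronic energy above the minimum at the reactant end of the path in the gas phase is 7.5 kcal/mol at B3LYP-D3(BJ)/def2-SVP, 7.6 kcal/mol at PBE0-D3(BJ)/def2-SVP, 8.7 kcal/mol at PBE0-D3(BJ)/def2-TZVP, 10.1 kcal/mol at ωB97X-D/def2-TZVP and 9.4 kcal/mol at ωB97M-V/def2-TZVP. Step by step, going from B3LYP-D3(BJ)/def2-SVP to PBE0-D3(BJ)/def2-SVP//B3LYP-D3(BJ)/def2-SVP, in electronic energy in the gas phase, moves the barrier, counted from the minimum at the reactant end of the path, by 0.1 kcal/mol: the two values count as about the same. Next, going from B3LYP-D3(BJ)/def2-SVP to PBE0-D3(BJ)/def2-TZVP//B3LYP-D3(BJ)/def2-SVP, in electronic energy in the gas phase, raises the barrier, counted from the minimum at the reactant end of the path, by 1.2 kcal/mol. Then, going from B3LYP-D3(BJ)/def2-SVP to ωB97X-D/def2-TZVP//B3LYP-D3(BJ)/def2-SVP, in electronic energy in the gas phase, raises the barrier, counted from the minimum at the reactant end of the path, by 2.6 kcal/mol.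

What does a solvent do to the barrier? In the first case, at B3LYP-D3(BJ)/def2-SVP, in electronic energy, a conductor-like polarizable continuum model of acetonitrile in place of the gas phase moves the barrier, counted from the minimum at the reactant end of the path, by 0.8 kcal/mol: the two values count as about the same. In the second, at B3LYP-D3(BJ)/def2-SVP, in electronic energy, the SMD (solvation model based on density) continuum model of acetonitrile in place of the gas phase moves the barrier, counted from the minimum at the reactant end of the path, by 0.2 kcal/mol: the two values count as about the same. In the third, at B3LYP-D3(BJ)/def2-SVP, in electronic energy, a conductor-like polarizable continuum model of toluene in place of the gas phase moves the barrier, counted from the minimum at the reactant end of the path, by 0.5 kcal/mol: the two values count as about the same. In the fourth, at B3LYP-D3(BJ)/def2-SVP, in electronic energy, the SMD (solvation model based on density) continuum model of toluene in place of the gas phase moves the barrier, counted from the minimum at the reactant end of the path, by 0.3 kcal/mol: the two values count as about the same.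

Where does the step lead? The closure ends with a -24.7 kcal/mol reaction energy at ωB97M-V/def2-TZVP//B3LYP-D3(BJ)/def2-SVP in the gas phase, in electronic energy, between the minima at the two ends of the path. The blind forecast of -34.0 kcal/mol for the reaction energy in electronic energy between the minima at the two ends of the path at ωB97M-V/def2-TZVP//B3LYP-D3(BJ)/def2-SVP in the gas phase was 9.3 kcal/mol too low. The closure also shows a -19.1 kcal/mol reaction energy at B3LYP-D3(BJ)/def2-SVP in the gas phase, in electronic energy, between the minima at the two ends of the path.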